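What can be read off the drawing alone? The reactant `CC(C)[C:4](/[CH:9]=[CH:3]\[CH:1]=[CH2:2])=[O:5]` is an open chain of six reacting atoms: the carbonyl oxygen O5, the carbonyl carbon C4, then C9, C3, C1 and the terminal methylene carbon C2. An isopropyl group sits on C4. C9 and C3 each carry one hydrogen and are joined by a double bond drawn cis, which puts C4 and C1 on the same side of it. The product `CC(C)[C:4]1=[CH:9][CH:3]=[CH:1][CH2:2][O:5]1` is a six-membered ring that holds the oxygen, and the isopropyl group is still on C4, outside the ring.

Which bonds have to change? C2-O5 forms, and it is the only new bond. C2-C1 drops to a single bond, C3-C9 drops to a single bond, and C4-O5 drops to a single bond. C1-C3 rises to a double bond, and C9-C4 rises to a double bond.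

What would one say with nothing but these drawings? The forecaster reasoned that six electrons shift around a closing ring, and it reasoned that such cyclic delocalisation should keep the barrier down. It thought that the polarised carbonyl group and the methylene end would help the new bond. The forecaster argued that giving up the conjugation of the carbonyl group and pulling a chain round into a ring should cost something, so it expected a barrier of middling height. The forecaster judged the step to be close to thermoneutral, so it expected a central transition state. It pictured one smooth passage over one saddle, and it expected no intermediate.

Before any figure is trusted, what does it refer to? For the energies, unless something else is named, an energy here is an electronic energy at B3LYP-D3(BJ)/def2-SVP in the gas phase, and a barrier is counted from the minimum at the reactant end of the path. For the bonding, the bond orders are of Wiberg's kind, in the IAO basis and the charges are IAO charges.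

Where do C2 and O5 stand near the start of the stretch, and what has been paid by then? In the calculation, 5% into the stretch of the path in which the bonds change, the electronic energy at B3LYP-D3(BJ)/def2-SVP in the gas phase stands at 11.9 kcal/mol above the minimum at the reactant end of the path; C2-O5 is 2.30 Å long (bond order 0.11).

The next thing to look at is the top of the profile, again with the eye on the distance between the methylene carbon and the oxygen. There, 44% into that stretch the energy stands at 16.7 kcal/mol; C2-O5 is 1.97 Å long (bond order 0.38).

Where on the path is the saddle point? By the computed profile, the transition state lies at 44% of the stretch of the path in which the bonds change. On the matter of position, the blind forecast that the transition state would be central does not hold: judged by how far the bond changes have come, the transition state is early.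

Is there a second phase anywhere along the way? The forecast that the path would run in one stage holds: the path runs in one stage.

How high is the climb? The path itself has a barrier in electronic energy above the minimum at the reactant end of the path at B3LYP-D3(BJ)/def2-SVP in the gas phase that comes to 16.7 kcal/mol. Does that figure depend on the functional? A single-point check on the same geometries yields a barrier in electronic energy above the minimum at the reactant end of the path at ωB97M-V/def2-TZVP//B3LYP-D3(BJ)/def2-SVP in the gas phase that comes to 16.8 kcal/mol. As to the height, the blind forecast of 23.0 kcal/mol for the barrier in electronic energy above the minimum at the reactant end of the path at B3LYP-D3(BJ)/def2-SVP in the gas phase came out 6.3 kcal/mol too high.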